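We start with the bonds, and the step stands on the board: `O=[C:3]=[CH:2]/[CH:7]=[C:1](/c1ncco1)[CH:8]=[CH2:9]>>O=[C:3]1[CH2:9][CH:8]=[C:1](c2ncco2)[CH:7]=[CH:2]1`. C3-C9 is the one new bond, and it forms between the ketene carbon C3 and the methylene end C9. The rest of the chain reshuffles around it. C2-C7 rises to a double bond and C1-C8 rises to a double bond. C3-C2 drops to a single bond, C7-C1 drops to a single bond and C8-C9 drops to a single bond. We count no bond that breaks outright, and no hydrogen moves: C9 carries two hydrogens on both sides of the arrow. The oxazole ring hangs on C1 in both drawings, and none of its bonds stands among those that change. Joining C3 to C9 closes a ring of six carbons, with the carbonyl at C3. As drawn, from left to right, this step is a six-electron ring closure of a dienylketene to a cyclohexa-2,4-dienone.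

The structures tell us what changes, and there they stop. The saddle point and the minima on both sides were optimised at B3LYP-D3(BJ)/def2-SVP, in the gas phase, and every other level we use here is a single point on those same structures. So we have open questions on the board. How high is the barrier on the way to the ring? How far does that number differ from level to level? And what separates the two ends of the path? Unless something else is named, an energy here is an electronic energy at B3LYP-D3(BJ)/def2-SVP in the gas phase, and a barrier is counted from the minimum at the reactant end of the path.

We begin with the geometry's own level, where the climb from the open chain comes out as a barrier of 6.3 kcal/mol in electronic energy above the minimum at the reactant end of the path at B3LYP-D3(BJ)/def2-SVP in the gas phase. Now we hold the structures fixed and take the single points. The calculation has a barrier of 6.4 kcal/mol in electronic energy above the minimum at the reactant end of the path at B3LYP/6-31G(d)//B3LYP-D3(BJ)/def2-SVP in the gas phase. Beside it we write a barrier of 5.8 kcal/mol in electronic energy above the minimum at the reactant end of the path at B3LYP-D3(BJ)/6-31G(d)//B3LYP-D3(BJ)/def2-SVP in the gas phase. The third single point on the board gives a barrier of 5.9 kcal/mol in electronic energy above the minimum at the reactant end of the path at PBE0-D3(BJ)/def2-TZVP//B3LYP-D3(BJ)/def2-SVP in the gas phase.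

Now the two ends of the path, the open chain and the ring. Again we begin with the geometry's own level, and we write down a reaction energy of -27.9 kcal/mol in electronic energy between the minima at the two ends of the path at B3LYP-D3(BJ)/def2-SVP in the gas phase. The first single point has a reaction energy of -28.9 kcal/mol in electronic energy between the minima at the two ends of the path at B3LYP/6-31G(d)//B3LYP-D3(BJ)/def2-SVP in the gas phase. Under it goes a reaction energy of -29.0 kcal/mol in electronic energy between the minima at the two ends of the path at B3LYP-D3(BJ)/6-31G(d)//B3LYP-D3(BJ)/def2-SVP in the gas phase. The third entry in this column is a reaction energy of -29.9 kcal/mol in electronic energy between the minima at the two ends of the path at PBE0-D3(BJ)/def2-TZVP//B3LYP-D3(BJ)/def2-SVP in the gas phase.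

Back to the barrier, and to the size of each shift, taken in the same sequence. Beginning with the first single point, in electronic energy in the gas phase, the change from B3LYP-D3(BJ)/def2-SVP to B3LYP/6-31G(d)//B3LYP-D3(BJ)/def2-SVP moves the barrier, counted from the minimum at the reactant end of the path, by 0.2 kcal/mol, which counts as about the same. For the second on the board, in electronic energy in the gas phase, the change from B3LYP-D3(BJ)/def2-SVP to B3LYP-D3(BJ)/6-31G(d)//B3LYP-D3(BJ)/def2-SVP moves the barrier, counted from the minimum at the reactant end of the path, by 0.5 kcal/mol, which counts as about the same. And for the third, in electronic energy in the gas phase, the change from B3LYP-D3(BJ)/def2-SVP to PBE0-D3(BJ)/def2-TZVP//B3LYP-D3(BJ)/def2-SVP moves the barrier, counted from the minimum at the reactant end of the path, by 0.4 kcal/mol, which counts as about the same.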